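Let us put the reactant on the board, `[H]/N=[C:1](/C(N)=O)[NH:7][C:9](O)=[O:2]`, and read off what sits where. C1 is an imine-type carbon: it is doubly bonded to a nitrogen that bears a hydrogen, it carries a primary amide group, and its remaining bond goes to N7. N7 bears a hydrogen and is bonded to C9. C9 belongs to a carbamic acid unit, with a hydroxyl group and the carbonyl oxygen O2. In the product, `[H]/N=[C:1](/C(N)=O)[O:2]/[C:9](O)=[N:7]/[H]`, C1 hangs on O2. C1-O2 forms and N7-C1 breaks. N7-C9 rises to a double bond, and C9-O2 drops to a single bond. The reacting atoms C1, N7, C9 and O2 form a ring of four atoms at the transition state.

What would one say from the drawings alone? The forecaster reasoned that a four-membered arrangement and the loss of an amide-type carbon-nitrogen bond should make the barrier high. It reasoned that the imine nitrogen on C1 could take up incoming electron density, and that the neighbouring amide group should invite attack at C1. The forecaster therefore expected the carbon-oxygen bond to change before the carbon-nitrogen bond. The forecaster pictured a tetrahedral-like arrangement at C1 but expected no true intermediate, so the path should run in a single stage. The forecaster judged that the product gives up amide-type stabilisation, so the transition state should be late.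

Now we walk the path from the reactant end. Our conventions for the whiteboard are these: the level is B3LYP-D3(BJ)/def2-SVP in the gas phase and the energies are given in electronic energy, unless something else is named; a barrier is counted from the minimum at the reactant end of the path. On the bookkeeping of bonds, the bond orders are of Wiberg's kind, in the IAO basis.

We stop where the four atoms are already within reach of each other and look at the two bonds on C1: at 50% of the stretch of the path in which the bonds change the electronic energy at B3LYP-D3(BJ)/def2-SVP in the gas phase is 56.0 kcal/mol above the minimum at the reactant end of the path, with C1-O2 at 1.90 Å (bond order 0.25), N7-C1 at 1.67 Å (0.75).

Where does the top of the path lie? For this path, the transition state comes at 65% of the stretch of the path in which the bonds change. As to its position, the blind forecast that the transition state would be late does not hold: judged by how far the bond changes have come, the transition state is central.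

How high is that top? The climb comes out as a 66.0 kcal/mol barrier in electronic energy above the minimum at the reactant end of the path at B3LYP-D3(BJ)/def2-SVP in the gas phase. Right beside it we write the single-point value on the same geometry, a 63.5 kcal/mol barrier in electronic energy above the minimum at the reactant end of the path at ωB97M-V/def2-TZVP//B3LYP-D3(BJ)/def2-SVP in the gas phase. For the height, then: the blind forecast of 40.0 kcal/mol for the barrier in electronic energy above the minimum at the reactant end of the path at B3LYP-D3(BJ)/def2-SVP in the gas phase came out 26.0 kcal/mol too low.

Next we ask how the two bonds on C1 share out the change. In the calculation, C1-O2 is half changed at 63% of the stretch of the path in which the bonds change, and N7-C1 is half changed at 61% of that stretch. Regarding the sequence, the blind forecast that C1-O2 would change before N7-C1 along the path stays open: the calculation does not settle it.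

Is there any pause on the way? The forecast that the path would run in one stage holds: along the path the bonds change in one stage.

Finally we go to the product end of the stretch and look once again at C1, now held by O2, and at what remains of its link to N7: at 98% of the stretch of the path in which the bonds change the electronic energy at B3LYP-D3(BJ)/def2-SVP in the gas phase is 44.3 kcal/mol above the minimum at the reactant end of the path, with C1-O2 at 1.41 Å (bond order 0.91), N7-C1 at 2.33 Å (0.04).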